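`COC(=O)c1ccc([CH2:5][CH2:2][S@:4](C)=[O:6])cc1>>COC(=O)c1ccc([CH:5]=[CH2:2])cc1.C[S:4][OH:6]`

`COC(OC)[CH2:5][CH2:2][S@:4](C)=[O:6]>>COC(OC)[CH:5]=[CH2:2].C[S:4][OH:6]`

Taken from left to right as drawn, each of the two reactions is a sulfoxide syn elimination.

The single change between the two structures is the group on C5: a benzene ring bearing a methyl ester in the 4-(methoxycarbonyl)phenyl member, a carbon bearing two methoxy groups and one hydrogen in the dimethoxymethyl member. On the left-hand side of each reaction stands one molecule, a sulfoxide: C5 carries the group and H5 and is bonded to the methylene carbon C2, C2 is bonded to S4, and S4 bears a methyl group and O6. On the right-hand side stand two molecules. One is an alkene with C2 as its terminal methylene carbon and the group on C5; in the other, S4 with its methyl group is bonded to O6, and O6 to the former H5. In both reactions the H5-O6 bond forms, while the H5-C5 bond and the C2-S4 bond break, and C5-C2 rises to a double bond. The sulfur-oxygen bond is drawn double on the left-hand side and single on the right-hand side. On each side the changed group stands directly on C5, an atom whose bonds change. In the 4-(methoxycarbonyl)phenyl member a ring carbon is bonded to C5, and the ester group stands para to that carbon, away from the reacting atoms. In the dimethoxymethyl member the carbon bonded to C5 is the one that bears the two methoxy oxygens.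

Lower means further towards the negative; at 1.0 kcal/mol or less apart, two reaction energies are too close to call; the four reaction energies are electronic energies, computed at B3LYP-D3(BJ)/def2-SVP; the four numbers rest on the structures optimised in the gas phase; right-hand side less left-hand side, taken between the separate, relaxed molecules of the two sides: that is either member's reaction energy.

In the gas phase the reaction energy of the 4-(methoxycarbonyl)phenyl member is 10.8 kcal/mol and that of the dimethoxymethyl member 14.9 kcal/mol, so that the 4-(methoxycarbonyl)phenyl member lies 4.1 kcal/mol lower.

The 4-(methoxycarbonyl)phenyl member's reaction energy in a conductor-like polarizable continuum model of acetonitrile amounts to 11.8 kcal/mol, the dimethoxymethyl member's to 15.3 kcal/mol: a difference of 3.5 kcal/mol, and the 4-(methoxycarbonyl)phenyl member lies lower.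

Run the dimethoxymethyl member's reaction forwards and the 4-(methoxycarbonyl)phenyl member's backwards, on paper: the energy of that exchange is the dimethoxymethyl member's reaction energy less the 4-(methoxycarbonyl)phenyl member's.

Between the gas phase and the conductor-like model of acetonitrile the shifts in reaction energy are +1.0 kcal/mol for the 4-(methoxycarbonyl)phenyl member, +0.4 kcal/mol for the dimethoxymethyl member; the difference between the two changes by 0.6 kcal/mol, from +4.1 kcal/mol to +3.5 kcal/mol.

In this class, where 80 pairs of 76 reactions are counted, one reaction energy shifts by 0.8 kcal/mol and a pair's difference by 0.9 kcal/mol (median sizes); in eight pairs out of ten the difference changes by 1.9 kcal/mol at most; ranking is possible in the gas phase for 46 pairs: in the conductor-like model of acetonitrile the ranking comes out the same in 37, opposite in none, too close to call in 9; this pair is one of the pairs counted for the class.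

For one more pair from the class, take the difference as it stands in the gas phase and use that value in the conductor-like model of acetonitrile: eight pairs out of ten stay within 1.9 kcal/mol; in 37 of the 46 ranked pairs the lower member stays the same; in this class one reaction energy alone shifts no more than a difference changes: 0.8 kcal/mol against 0.9 kcal/mol in the median; the counts compare one setting with the other and give no verdict on the continuum model.

For this pair the rule is off by 0.6 kcal/mol, a miss within the 1.9 kcal/mol that covers eight pairs in ten; the 4-(methoxycarbonyl)phenyl member stays the lower member, in the gas phase and in the conductor-like model of acetonitrile.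

How often such an estimate holds was counted on some computed cases of the class; for further cases it may hold less often.

Oxidised sulfur needs a larger basis than def2-SVP. With the geometries unchanged, a better level, ωB97M-V/def2-TZVP, gives gas-phase reaction energies of +18.3 kcal/mol for the 4-(methoxycarbonyl)phenyl member and +20.6 kcal/mol for the dimethoxymethyl member.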